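In `CCC[C:9]#[N+:3][CH-:8]/[C:6](C)=[N:7]/CC>>CCC[c:9]1[n:3][cH:8][c:6](C)[n:7]1CC` no bond has to be broken, and the one bond to be made is C9-N7. As drawn, from left to right, this step is a ring closure of a C-imidoyl nitrile ylide to an imidazole. The reactant is an open chain that runs from C9 through N3, C8 and C6 to N7, and the new bond joins the two ends of this chain. C9 bears a propyl group and is triply bonded to N3. N3 carries a formal positive charge and is singly bonded to C8. C8 bears one hydrogen and a formal negative charge, and it is singly bonded to C6. C6 bears a methyl group and is doubly bonded to N7, which bears an ethyl group. Written with localised double bonds, the product has C9-N3 as a double bond in place of the triple bond, while C8-C6 rises to a double bond and C6-N7 drops to a single bond. New in the product is a five-membered imidazole ring that carries no formal charge: C9 now stands between the two nitrogens with its propyl group, and N7 is bonded to C9, C6 and the ethyl group. In the steps of this class one molecule passes through the saddle point; either barrier is a height above the reactant at its lowest located minimum; energies, harmonic frequencies and geometries are from B3LYP-D3(BJ)/def2-SVP, the gas ideal, 1 atm, 298.15 K. To the electronic barrier are added the changes in zero-point energy and thermal enthalpy and the entropy term, which is minus the temperature times the change in entropy. On this step a correction of +0.7 kcal/mol links the electronic barrier, 1.9 kcal/mol, to the barrier in free energy, 2.6 kcal/mol. A lone molecule gives up neither its translation nor much of its rotation on the way up, so the entropy term stays small: +1.4 kcal/mol. Counted over 77 of the class's steps, the correction has a median of +0.6 kcal/mol; the middle four fifths reach from +0.1 kcal/mol to +1.2 kcal/mol; the step told here lies inside that range. On a further step of the class add 0.6 kcal/mol to the electronic barrier and keep a margin of 0.6 kcal/mol: that held in at least four of five counted steps. Here: 2.5 kcal/mol by the sum, 2.6 kcal/mol by the calculation: 0.1 kcal/mol apart, inside the margin.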